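`C[N-:4][N+:6]#[C:2]C(F)(F)F.COC[CH:3]=[C:9](C)C>>COC[C@@H:3]1[C:2](C(F)(F)F)=[N:6][N:4](C)[C:9]1(C)C`

`C[N-:4][N+:6]#[C:2]C(F)(F)F.C[C:9](C)=[CH:3][N+](=O)[O-]>>C[N:4]1[N:6]=[C:2](C(F)(F)F)[C@@H:3]([N+](=O)[O-])[C:9]1(C)C`

One class holds both reactions shown: taken from left to right as drawn, either one is a 1,3-dipolar cycloaddition of a nitrile imine to an alkene.

One group separates the two reactions: the methoxymethyl member carries a methoxymethyl group on C3 where the nitro member carries a nitro group. The left-hand side of each holds two molecules. One of them is the same in both members: the nitrile imine, a chain N4-N6-C2 with a negative formal charge on N4, a positive one on N6, a methyl group on N4 and a trifluoromethyl group on C2, and with N6 and C2 joined by a triple bond. The other is the alkene, with the double bond C3-C9, two methyl groups on C9, and a hydrogen and the varied group on C3. The right-hand side of each holds one molecule, a ring of five atoms running N4, N6, C2, C3, C9. In both members this ring has two bonds that the left-hand side lacks: C2-C3 forms, and N4-C9 forms. The double bond C3-C9 drops to a single bond, the triple bond C2-N6 becomes a double bond, and the formal charges on N4 and N6 are gone. The varied group is bonded directly to C3, an atom whose bonds change, on both sides: to an alkene carbon on the left, and to a ring carbon between C2 and C9 on the right. Its attached atom is a methylene carbon in the methoxymethyl member, with the oxygen one atom beyond, and the nitrogen in the nitro member, with both oxygens on that nitrogen.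

Reaction energies are ranked with their signs, the more negative being the lower, and not ranked at 1.0 kcal/mol or less apart; the reaction energies compared are electronic ones, from the single level B3LYP-D3(BJ)/def2-SVP; for both members the reaction energy is taken between the separate, relaxed molecules of the two sides, right-hand side less left-hand side; in the solvent model no structure is relaxed again: reactants and products stand as optimised in the gas phase. The reaction energies in the gas phase are -73.1 kcal/mol (the methoxymethyl member) and -67.7 kcal/mol (the nitro member), so that the methoxymethyl member lies 5.4 kcal/mol lower. For the reaction energy in a conductor-like polarizable continuum model of toluene the calculation returns -72.3 kcal/mol for the methoxymethyl member and -67.0 kcal/mol for the nitro member: a difference of 5.3 kcal/mol, and the methoxymethyl member lies lower. Run the nitro member's reaction forwards and the methoxymethyl member's backwards, on paper: the energy of that exchange is the nitro member's reaction energy less the methoxymethyl member's. The methoxymethyl member's reaction energy shifts by +0.8 kcal/mol between the gas phase and the conductor-like model of toluene; the nitro member's shifts by +0.7 kcal/mol; the difference was +5.4 kcal/mol and becomes +5.3 kcal/mol: a change of 0.1 kcal/mol. The count for this class covers 178 pairs built from 213 reactions: one reaction energy shifts by 0.7 kcal/mol and a pair's difference by 0.4 kcal/mol (median sizes); in eight pairs out of ten the difference changes by 0.6 kcal/mol at most; for the 123 pairs that can be ranked in the gas phase, the ranking in the conductor-like model of toluene is the same in 114, reversed in none and too close to call in 9; the pairs counted for the class include this pair. Looking ahead to the next pair of this class, the difference in the conductor-like model of toluene can be put equal to the one in the gas phase, a rule that is off by 0.6 kcal/mol or less eight times out of ten; of the 123 ranked pairs the ranking survives in 114; single reaction energies are shifted more, but less than twice as much: 0.7 kcal/mol against 0.4 kcal/mol in the median; whether the continuum model is right in itself, these counts do not say. The rule, applied to this pair, misses by 0.1 kcal/mol, within the 0.6 kcal/mol allowed; and the methoxymethyl member keeps the lower reaction energy from the gas phase to the conductor-like model of toluene.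

How often such an estimate holds was counted on some computed cases of the class; for further cases it may hold less often.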